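The step as drawn, `COC(=O)c1ccc([C@H:5]([CH3:1])[O:7][C:3](C)=[O:6])cc1>>COC(=O)c1ccc([CH:5]=[CH2:1])cc1.C[C:3](=[O:7])[OH:6]`, has an aromatic ring, a methyl group, a hydrogen and an acetate oxygen around one carbon, C5.

The step drawn here, read from left to right, is an ester pyrolysis (syn elimination of an acid from a carboxylic or carbonic ester).

The reactant `COC(=O)c1ccc([C@H:5]([CH3:1])[O:7][C:3](C)=[O:6])cc1` is an acetate ester in which C5 is a stereocentre as drawn. The aromatic ring on C5 carries a methyl ester group para to C5. The methyl carbon C1 bears H1, one of its three hydrogens. O7 links C5 to the acyl carbon C3, and C3 also carries a methyl group and the carbonyl oxygen O6.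

Two molecules stand on the product side. One is `[CH2:1]=[CH:5]c1ccc(C(=O)OC)cc1`, in which the aromatic ring bears a vinyl group made up of C5 and C1, and C5 is a stereocentre no longer. The other is `CC(=O)O`, acetic acid, built from the acyl part of the reactant and H1.

H1-O6 is the new bond on the product side, and H1-C1 and C5-O7 are gone. H1 passes from C1 to O6. C1-C5 rises to a double bond. O7-C3 rises to a double bond, and C3-O6 drops to a single bond. The carbonyl oxygen of the ester, O6, is the hydroxyl oxygen of the acid, and the bridging oxygen of the ester, O7, is the carbonyl oxygen of the acid. At the transition state, C1, C5, O7, C3, O6 and H1 form a ring of six atoms.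

The energies are electronic, in the gas phase; only the level of the energy changes: the geometries are those of B3LYP-D3(BJ)/def2-SVP; reaction energies are differences between the separate, relaxed molecules of the two sides.

This step's reaction energy reads 19.0 kcal/mol at B3LYP-D3(BJ)/def2-SVP and 14.2 kcal/mol at B3LYP-D3(BJ)/def2-TZVP: the reaction energy shifts by -4.8 kcal/mol.

For this class (220 counted steps), the median shift is -5.3 kcal/mol, with eight of ten between -6.3 kcal/mol and -4.7 kcal/mol; among those counted, this step lies inside that span.

For a further step in this class, the reaction energy at B3LYP-D3(BJ)/def2-TZVP is estimated as the one at B3LYP-D3(BJ)/def2-SVP less 5.3 kcal/mol; the margin is 1.0 kcal/mol, that span's farthest reach from its median; the margin tells how well the one level can stand in for the other in this class, not how accurate either is.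

For this step the rule yields 19.0 kcal/mol less 5.3 kcal/mol, that is 13.7 kcal/mol, where B3LYP-D3(BJ)/def2-TZVP gives 14.2 kcal/mol; the difference, 0.5 kcal/mol, is inside the margin.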